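What happens to the barrier of a step like this one when the calculation changes, and what should I allow for on a next step of the kind?

Take the groups on the drawing first: `COC(=O)[c:1]1c(=O)o[cH:3][cH:5][cH:4]1.C[C:2](C)=[CH2:9]>>COC(=O)[C@@:1]12C(=O)O[C@@H:3]([CH:5]=[CH:4]1)[CH2:9][C:2]2(C)C`. As drawn, from left to right, this step is a Diels-Alder reaction of a 2-pyrone with an alkene.

The pyrone is a six-membered ring that holds one ring oxygen and one ring carbonyl carbon. Its other four ring atoms run C1, C4, C5, C3. C1 stands next to the ring carbonyl carbon and bears the methyl ester group, which puts two carbonyl carbons directly on this reacting atom. C3 stands at the other end of that run, bonded to the ring oxygen, and carries one hydrogen. C4 and C5 lie between them, with one hydrogen each. In the alkene, C2 bears two methyl groups and C9 is the methylene end.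

C1-C2 forms, joining the ester-bearing carbon to the dimethyl carbon. C3-C9 forms, joining the carbon next to the ring oxygen to the methylene end. In the same step, each of C1-C4, C5-C3 and C2-C9 drops to a single bond, and C4-C5 rises to a double bond.

What is new in the product is a bicyclic skeleton: C1 and C3 are linked by three two-atom bridges, namely the ring carbonyl carbon with the ring oxygen, C4 with C5, and C2 with C9. C1 now carries four carbon substituents.

Counted from the separated molecules: electronic energies, gas phase, geometries from B3LYP-D3(BJ)/def2-SVP throughout. From M06-2X/def2-TZVP to ωB97M-V/def2-TZVP this step's barrier goes from 17.6 kcal/mol to 17.9 kcal/mol: by +0.3 kcal/mol. In its class, 180 steps computed alike, the same change comes to +0.1 kcal/mol in the median and to between -0.3 kcal/mol and +0.4 kcal/mol in eight of ten: this step lies inside that span. The class's median move is small, +0.1 kcal/mol, so it is the allowance that counts; what carries over to a next step computed alike is the barrier at M06-2X/def2-TZVP plus the class's median, with an allowance of 0.4 kcal/mol, as an estimate of the barrier at ωB97M-V/def2-TZVP: it held in eight of ten or more of these steps. Left as it stands, this step's 17.6 kcal/mol at M06-2X/def2-TZVP lies 0.3 kcal/mol from its barrier at ωB97M-V/def2-TZVP; adding the median gives 17.7 kcal/mol and leaves 0.2 kcal/mol: within the allowance. This step is one of the 180 steps counted.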